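`C[O:6][C@H:3](C)[CH2:5][O:2]N`

How far, and which way, is the barrier of the step below corrected, and what margin belongs on a further step classed with it?

The ring of atoms in which the bonds change holds C3, O2, C5 and O6, the four reacting atoms at the saddle point of `C[O:6][C@H:3](C)[CH2:5][O:2]N>>C[O:6][CH2:5][C@H:3](C)[O:2]N`. The steps classed with this one are steps that start from one molecule, taken from two public data sets and computed anew; they share one pattern of bonds with it: two carbon-oxygen bonds form and two carbon-oxygen bonds break. Membership goes by the changing bonds and by which of them share an atom, not by what else the molecule bears; the largest member has 9 non-hydrogen atoms.

The reactant is an open chain. Its secondary carbon C3 carries one hydrogen, a methyl group and O6, and O6 in turn carries a second methyl group, as a methyl ether. C3 is joined to C5, a methylene carbon, and C5 carries O2. O2 in turn carries an amino group, and the chain ends at that nitrogen. C3-O6 breaks and C5-O2 breaks. C3-O2 forms and C5-O6 forms. New in the product are these two links: C3 now bears O2 with its amino group, and C5 now bears O6 with its methyl group.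

Measured from the minimum at the reactant end of the path, the two barriers share one level, B3LYP-D3(BJ)/def2-SVP in the gas phase, which also gave geometries and harmonic frequencies; in this class one molecule passes through the saddle point. Zero-point energy is what a molecule's vibrations keep at absolute zero; a barrier takes in its change from starting point to saddle point. This step's barrier goes from 80.8 kcal/mol in electronic energy to 77.2 kcal/mol with zero-point energy: by -3.6 kcal/mol. In the 127 steps counted for this class the median correction is -3.4 kcal/mol, four in five from -4.2 kcal/mol to -2.8 kcal/mol; this step's correction lies inside that range. The rule to carry over: electronic barrier less 3.4 kcal/mol gives the barrier with zero-point energy, within 0.8 kcal/mol for at least four in five counted steps. The rule's answer for this step is 77.4 kcal/mol, the calculated barrier 77.2 kcal/mol; they part by 0.2 kcal/mol: inside the margin.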